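The question is which bonds change in `COC(=O)[C:6](=[CH2:3])[CH2:1][O:4][C:9](SC)=[S:8]>>COC(=O)[C:6]([CH2:3][S:8][C:9](SC)=[O:4])=[CH2:1]`, and how high the barrier of this step is. In the reactant `[CH2:3]=[C:6]([CH2:1][O:4][C:9](=[S:8])SC)C(=O)OC`, C6 bears the methyl ester group and a double bond to the methylene end C3; its third neighbour, the methylene carbon C1, carries O4. O4 links C1 to C9, and C9 bears a methylthio group and a double bond to S8. As drawn, from left to right, this step is a [3,3] rearrangement of an O-allylic thiono compound to the S-allylic thiolo compound, drawn as one step. In the product `[CH2:1]=[C:6]([CH2:3][S:8][C:9](=[O:4])SC)C(=O)OC`, S8 stands on C3, and C9 bears a double bond to O4. Between these two structures, S8-C3 forms as a new bond and O4-C1 breaks. C9-O4 rises to a double bond, and S8-C9 drops to a single bond. On the carbon side, C1-C6 rises to a double bond, and C6-C3 drops to a single bond. C1 and C3, the two carbons at which a bond to a heteroatom changes, are both methylene carbons, and both stand on C6, the carbon with the ester group. All barriers rest on electronic energies from B3LYP-D3(BJ)/def2-SVP; barriers are heights above the reactant at its lowest located minimum; the geometries are those optimised in the gas phase, and a solvent model enters by single-point energies on them. The barrier of this step is 20.3 kcal/mol in the gas phase, 20.5 kcal/mol in a conductor-like polarizable continuum model of acetonitrile; that makes a shift of +0.2 kcal/mol. Taking the 367 counted steps of the class together, the same change of medium shifts the barrier by -1.6 kcal/mol in the median, and by -2.5 kcal/mol to -0.5 kcal/mol in eight of ten; this step is one of the counted; it lies above that span. With a further step of the class in view, the class's rule gives that step's barrier in the conductor-like model of acetonitrile as the one in the gas phase less 1.6 kcal/mol, in most cases within 1.1 kcal/mol (so far does the span reach from its median); that margin is on the change of medium alone; at 1.1 kcal/mol the margin is over half of the median's 1.6 kcal/mol: the rule says which way the barrier shifts rather than how far. Taking this step as the case, 20.3 kcal/mol less 1.6 kcal/mol is 18.7 kcal/mol; in the conductor-like model of acetonitrile the calculation finds 20.5 kcal/mol, so that 1.8 kcal/mol lies between the two, outside the margin; with nothing taken off the gap would be 0.2 kcal/mol: on this step the rule does worse than leaving the barrier as it is.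

How often such an estimate holds was counted on some computed cases of the class; for further cases it may hold less often.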